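The forecaster could see the structures and the bonds marked to change, and it saw no energy and no length of the calculation. The reaction as drawn is `c1ccc(cc1Br)-c1c(c2c(cccc2)[nH]1)[C:1](c1c2ccccc2[nH]c1-c1cccc(c1)Br)=[CH2:7].[N:9](C)([CH2:5])C>>c1ccc2[nH]c(-c3cccc(c3)Br)c([C:1](c3c4c(cccc4)[nH]c3-c3cccc(c3)Br)[CH2:7][CH2:5][N:9](C)C)c2c1`. In kind, the step is an addition of a carbon radical to the methylene carbon of a vinyl arene. C5 carries the unpaired electron and is bonded to N9. C7 is the methylene carbon, doubly bonded to C1, and C1 bears two indole rings, each with a bromophenyl group next to its ring nitrogen. In the drawn product C7-C5 forms, C7-C1 becomes single, and the unpaired electron sits on C1. Two things have to be known: how high the barrier stands, and how long C7-C5 is at the saddle point.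

The forecaster reasoned that the nitrogen lone pair would make the radical strongly nucleophilic. It judged the methylene terminus open to attack. It expected a clearly exothermic step, with a pi bond traded for a sigma bond and the new radical delocalised over two aromatic systems. That should mean an early transition state with a long forming bond. The forecaster argued that the electron-rich indole rings would give poor polar matching. It reasoned that twisted rings would offer only part of their stabilisation at the saddle point. It also reasoned that contact between the radical and the large aromatic surface would be partly lost at the reacting geometry, and that this loss would add to the intrinsic barrier. For the forming bond, the forecaster judged that it should resemble those of early carbon radical additions to styrene-like alkenes.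

What can be said of the barrier, and on what terms? Counting starts at the partners' complex, in gas-phase electronic energy. The source of both geometries and energies is the neural network potential OrbMol v2.

How high does the step stand? The calculation arrives at a barrier that comes to 4.6 kcal/mol. The blind guess of 6.0 kcal/mol for the barrier ended up 1.4 kcal/mol too high. Just one starting arrangement and conformer of the partners was followed.

What of the step as a whole? Its balance is a reaction energy that comes to -25.7 kcal/mol between the two end minima.

Then the bonds. The alkene bond shows a C7-C1 length of 1.33 Å at the path's reactant end, C7-C1 measuring 1.36 Å in the transition structure and C7-C1 measuring 1.50 Å at the product end. The bond between N9 and the radical carbon has N9-C5 measuring 1.38 Å at the path's reactant end, N9-C5 measuring 1.38 Å at the saddle and N9-C5 measuring 1.45 Å at the product end. For the new bond the optimised structures give a C7-C5 separation of 1.56 Å at the path's end and C7-C5 measuring 2.36 Å in the transition state. The guess of 2.38 Å for C7-C5 came out 0.02 Å too long. The potential was built to copy ωB97M-V with def2-TZVPD.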